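At the reactant end of the path, where no bond has yet started to change, two separate molecules stand as one complex, and the whole step reads `C[N-:4][N+:6]#[C:2]c1ccc(F)cc1.C=[C:1]=[CH2:7]>>C=[C:1]1[C:2](c2ccc(F)cc2)=[N:6][N:4](C)[CH2:7]1`. The step drawn here, read from left to right, is a 1,3-dipolar cycloaddition of a nitrile imine to an alkene.

One partner, `C[N-:4][N+:6]#[C:2]c1ccc(F)cc1`, holds a chain of three reacting atoms: N4, N6 and C2. N4 bears a formal negative charge and a methyl group. N6 bears a formal positive charge, carries no substituent and is joined to N4 on one side and to C2, by a triple bond, on the other. C2 carries a para-fluorophenyl group, and the fluorine stands on the ring position opposite C2. The other partner, `C=[C:1]=[CH2:7]`, is allene, three carbons joined by two double bonds. C1 is its central carbon and bears no hydrogen; C7 is one methylene end; the other methylene end has no label and takes no part in the bonds that change.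

Two bonds form in this step. C2-C1 is a new bond from the aryl-bearing carbon of the chain to the central carbon of allene. N4-C7 is a new bond from the methyl-bearing nitrogen to the labelled methylene end. C2-N6 drops to a double bond, and C1-C7 drops to a single bond. N4-N6 is drawn as a single bond on both sides of the arrow. No bond between two of these atoms is lost altogether, and the formal charges on N4 and N6 are gone from the drawn product.

That product, `C=[C:1]1[CH2:7][N:4](C)[N:6]=[C:2]1c1ccc(F)cc1`, is a five-membered ring made of C1, C2, N6, N4 and C7. C2 still carries the para-fluorophenyl group and is double-bonded to N6. N4 still carries its methyl group and is joined to N6 and C7. C7 is a ring methylene between N4 and C1. C1 carries the unlabelled methylene end as a double bond outside the ring.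

At the saddle point the reacting atoms form a ring of five atoms. The question for this step is how far the two forming bonds have come at that point on the way from complex to product, and where that places the step among others of its class.

Energies are electronic, at B3LYP-D3(BJ)/def2-SVP in the gas phase, counted from the complex of the two partners; how far a bond has come means the share made of its change in Wiberg bond order between the path's two ends. 11.2 kcal/mol up to the saddle point, -72.5 kcal/mol from end to end of the path. The saddle point in numbers: C2-C1 2.33 Å (bond order 0.23) and N4-C7 2.45 Å (bond order 0.21). On the mean the two forming bonds have come 21% of their way at the saddle point; the 273 steps of its class computed alike show a median of 23%, eight of ten between 19% and 26%: this step lies inside that span. Of these steps the half with a reaction energy of -56.0 kcal/mol or under has its saddle points at a median of 22%, the other half at 25%: in this class the bonds have come less far at the saddle points of the more downhill steps; this step is of the more downhill half. Beside two other classes computed alike, from the most downhill on, each with its median reaction energy and the median of how far the bonds have come at its saddle points: this step's class, 273 steps: -56.0 kcal/mol, 23%; a ring closure of an alpha-diazoimine to a 1,2,3-triazole, 54 steps: -22.4 kcal/mol, 20%; a 1,3-shift of a silyl group from nitrogen to oxygen, 46 steps: +9.2 kcal/mol, 51%. In this step's class the bonds have come within 4 points of the class's median in eight of ten or more of the steps: so much to allow for on a next step of the class; less far the more downhill that next step is.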